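The bonds to be made and broken come straight off the drawing: `C[C:6]#[N+:3][S-:2].c1csc([CH:1]=[O:8])c1>>C[C:6]1=[N:3][S:2][C@H:1](c2cccs2)[O:8]1`. As drawn, from left to right, this step is a 1,3-dipolar cycloaddition of a nitrile sulfide to a carbonyl group.

Two molecules stand on the left. The nitrile sulfide `C[C:6]#[N+:3][S-:2]` is an open chain running from C6 through N3 to S2, with a triple bond at C6-N3, a formal plus charge on N3 and a formal minus charge on S2. A methyl group sits on C6. The aldehyde `[O:8]=[CH:1]c1cccs1` has its carbonyl bond at O8-C1, and C1 carries one hydrogen and a thiophene ring, joined through the ring carbon next to the ring sulfur. On the right stands one molecule, `CC1=NS[C@H](c2cccs2)O1`.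

C6-O8 is a new bond, joining the carbon end of the nitrile sulfide to the aldehyde oxygen. S2-C1 is a new bond, joining the sulfur end to the aldehyde carbon. No atom leaves, and no bond breaks outright. O8-C1 drops to a single bond. C6-N3 is drawn as a triple bond on the left and as a double bond on the right. The product is drawn neutral, with the formal charges on N3 and S2 gone. Its new ring has five members. C1 now bears four different groups, and the product is drawn with one definite configuration at that carbon.

The class is one in which two molecules become one; for both reaction energies the reactant side's energy is taken off the product side's: a difference between the separate, relaxed molecules of the two sides; everything here is at B3LYP-D3(BJ)/def2-SVP in the gas phase, the geometries and harmonic frequencies too; each species counts as an ideal gas at 1 atm, 298.15 K. In electronic energy the reaction energy is -28.3 kcal/mol, in free energy -13.1 kcal/mol: this step's correction comes to +15.2 kcal/mol. By itself the entropy term is +12.9 kcal/mol: of two molecules' translation and rotation only one molecule's is left in the product; beside the entropy term stands +2.3 kcal/mol of zero-point energy and thermal enthalpy. Over 22,021 computed steps of every class in which two molecules become one (up to 28 non-hydrogen atoms), the corrections centre on a median of +18.1 kcal/mol, with four in five between +16.1 kcal/mol and +19.7 kcal/mol; for a step whose class is not counted, that gives: electronic reaction energy plus 18.1 kcal/mol, margin 2.0 kcal/mol. That margin comes from the classes counted, most of them cycloadditions, and does not hold for every class: many steps that join two molecules add only about 15 kcal/mol. Narrowed to this class (63 counted steps) the median correction is +17.1 kcal/mol and four in five fall between +15.7 kcal/mol and +18.1 kcal/mol; the step told here stands under that range. The reaction energy in free energy of a further step of this class is estimated by its electronic reaction energy plus 17.1 kcal/mol, the margin being 1.4 kcal/mol, that range's farthest reach from its median; a margin here is on the correction alone, not on the reaction energy's own accuracy. On this step the coarser rule gives -10.2 kcal/mol against -13.1 kcal/mol computed: 2.9 kcal/mol apart, outside the coarser rule's margin of 2.0 kcal/mol. With the class's median instead, -28.3 kcal/mol plus 17.1 kcal/mol makes -11.2 kcal/mol, 1.9 kcal/mol away from the computed -13.1 kcal/mol, outside the class's margin of 1.4 kcal/mol; on this step the class's rule is the closer of the two. With the geometries unchanged, a better level, ωB97M-V/def2-TZVP, gives this step an electronic reaction energy of -36.4 kcal/mol.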